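`FC(F)(F)c1ccc([N:2]=[N+:7]=[N-:9])cc1.C1CC1[CH:8]=[CH2:4]>>FC(F)(F)c1ccc([N:2]2[N:7]=[N:9][C@@H:8](C3CC3)[CH2:4]2)cc1`

`FC(F)(F)c1ccc([N:2]=[N+:7]=[N-:9])cc1.N#C[CH:8]=[CH2:4]>>N#C[C@H:8]1[N:9]=[N:7][N:2](c2ccc(C(F)(F)F)cc2)[CH2:4]1`

One class holds both reactions shown: taken from left to right as drawn, either one is a 1,3-dipolar cycloaddition of an azide to an alkene.

The one change between the two structures is the group on C8 of the alkene: a cyclopropyl ring in the cyclopropyl member, a cyano group in the cyano member. The left-hand side of each reaction holds two molecules. One is the azide, identical in both members: a benzene ring carries the chain N2, N7, N9 through N2 and, para to it, a trifluoromethyl group; N7 bears a formal positive charge and N9 a formal negative one. The other is a monosubstituted alkene, with C8 doubly bonded to the methylene carbon C4. The right-hand side of each reaction holds a single molecule, in which a five-membered ring of N2, N7, N9, C8 and C4 has closed and the formal charges are gone. Two bonds form in both members: N2-C4 and N9-C8. Neither member loses a bond outright. C4-C8 drops to a single bond, and N2-N7 drops to a single bond. The changed group sits directly on one of the atoms whose bonds change, on both sides of the reaction: on the left-hand side on the alkene carbon C8, on the right-hand side on the ring carbon C8, which now also holds N9 and is a stereocentre.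

The four reaction energies are electronic energies, computed for the gas phase; reactants and products keep the structures optimised at B3LYP-D3(BJ)/def2-SVP, at whichever level their energy is computed; either member's reaction energy is a difference between the separate, relaxed molecules of the two sides: right-hand side less left-hand side; two reaction energies within 1.0 kcal/mol of each other are too close to call; otherwise the more negative one is named as the lower. At B3LYP-D3(BJ)/def2-SVP, -28.6 kcal/mol is computed as the reaction energy of the cyclopropyl member, -22.4 kcal/mol as that of the cyano member, so that the cyclopropyl member lies 6.2 kcal/mol lower. At ωB97M-V/def2-TZVP the cyclopropyl member shows a reaction energy of -31.4 kcal/mol, the cyano member one of -25.5 kcal/mol; the difference comes to 5.9 kcal/mol, and the lower value belongs to the cyclopropyl member. On paper, the cyano member's reaction forwards and the cyclopropyl member's backwards add up to an exchange, whose energy is the cyano member's reaction energy less the cyclopropyl member's. From B3LYP-D3(BJ)/def2-SVP to ωB97M-V/def2-TZVP, -2.8 kcal/mol is the shift of the cyclopropyl member's reaction energy and -3.1 kcal/mol that of the cyano member's; the difference was +6.2 kcal/mol and becomes +5.9 kcal/mol: a change of 0.3 kcal/mol. In this class, where 490 pairs of 505 reactions are counted, a reaction energy shifts by 2.9 kcal/mol in the median, a difference by 0.4 kcal/mol (sizes only); eight in ten differences change by 0.9 kcal/mol at most; a lower member is named at B3LYP-D3(BJ)/def2-SVP in 350 pairs; at ωB97M-V/def2-TZVP that member stays lower in 297, gives way in 3, and the call is too close in 50; that count includes this pair. Given a further pair from this class, the difference at ωB97M-V/def2-TZVP can be put equal to the one at B3LYP-D3(BJ)/def2-SVP, a rule that is off by 0.9 kcal/mol or less eight times out of ten; of the 350 ranked pairs the ranking survives in 297; the 0.4 kcal/mol of a difference compares with 2.9 kcal/mol for a reaction energy on its own: at least double; the accuracy of either level is not what these counts test. Carried over unchanged, this pair's difference would be off by 0.3 kcal/mol, within the 0.9 kcal/mol allowed; the cyclopropyl member stays the lower member, at B3LYP-D3(BJ)/def2-SVP and at ωB97M-V/def2-TZVP.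

How often such an estimate holds was counted on some computed cases of the class; for further cases it may hold less often.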